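What can be said with certainty from the drawings alone, before any energy enters? Take the reaction as drawn for the methoxymethyl member: `COC[N:3]=[N+:8]=[N-:6].C1COC([C:4]#[CH:1])O1>>COC[n:3]1[n:8][n:6][c:4](C2OCCO2)[cH:1]1`. The azide `COC[N:3]=[N+:8]=[N-:6]` carries its group on N3, ends in N6, and has N8 between those two atoms. The alkyne `[CH:1]#[C:4]C1OCCO1` has a hydrogen on C1 and a ring on C4. That ring, as drawn, holds five atoms, two of them oxygen. Two bonds form, N3-C1 and N6-C4, and the reacting atoms close a ring of five atoms, the ring seen in the product `COCn1cc(C2OCCO2)nn1`.

What differs from member to member, and where does the difference sit? The alkyne is the same throughout. The one varied position is the group on N3, directly on an atom that takes up a new bond. In the methoxymethyl member, a methylene stands on N3, and that carbon is joined to an oxygen. The allyl member, `C=CC[N:3]=[N+:8]=[N-:6]`, also has a methylene on N3, and that carbon is joined to a carbon-carbon double bond. The ethyl member, `CC[N:3]=[N+:8]=[N-:6]`, has a methylene on N3 as well, and that carbon carries a methyl group. The isopropyl member, `CC(C)[N:3]=[N+:8]=[N-:6]`, stands apart as drawn: the carbon on N3 bears two methyl groups and one hydrogen. Three members therefore share a methylene at the point of attachment, and one has a branched carbon there.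

Does any of this reach the barrier at all? Drawings cannot answer that, and a height has to be known before anything can be said about it. One convention holds for what comes: unless the sentence names something else, read every energy as electronic energy at ωB97M-V/def2-TZVP on geometries from B3LYP-D3(BJ)/def2-SVP in the gas phase and every barrier as measured from the complex of the two partners. How high is the climb for each member? The calculation places the four in rising order of the barrier in electronic energy above the complex of the two partners at ωB97M-V/def2-TZVP//B3LYP-D3(BJ)/def2-SVP in the gas phase: the allyl member, 21.9 kcal/mol, and the methoxymethyl member, 22.1 kcal/mol, and the ethyl member, 22.6 kcal/mol, and the isopropyl member, 22.7 kcal/mol, about the same. Across the series, that comes to a range of 0.8 kcal/mol between the lowest and the highest value of the barrier in electronic energy above the complex of the two partners at ωB97M-V/def2-TZVP//B3LYP-D3(BJ)/def2-SVP in the gas phase in the series.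

What else changes from member to member? Each quantity has to be asked about separately, and the reaction energy comes up for inspection at the other end of the path. How much energy separates the two minima in each member? In rising order of the reaction energy in electronic energy between the minima at the two ends of the path at ωB97M-V/def2-TZVP//B3LYP-D3(BJ)/def2-SVP in the gas phase: the allyl member, -74.0 kcal/mol, and the ethyl member, -73.7 kcal/mol, and the isopropyl member, -73.3 kcal/mol, about the same; the methoxymethyl member, -71.2 kcal/mol.

The next thing to establish is the place of the saddle point on the path, and that calls for a definition of the terms: the bond orders are of Wiberg's kind, in the IAO basis and the charges are IAO charges, at B3LYP-D3(BJ)/def2-SVP. Where on the path do the four saddle points stand? The transition state is early in all four members. That statement covers the series, and a careful reader still wants to see individual members. Take the isopropyl member, with its branched carbon on N3. N3-C1 has made 22% of its change in bond order at the transition state of the isopropyl member, and N6-C4 has made 21% of its change in bond order. Does the allyl member, with its double bond, look any different? N3-C1 has made 22% of its change in bond order at the transition state of the allyl member, and N6-C4 has made 21% of its change in bond order. At the transition state of the allyl member, N3-C1 and N6-C4 are about equally far along.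

Bond orders are one measure, and distances are another that can be checked independently. What do the optimised structures give for the two forming bonds? N3-C1 at the transition state of the methoxymethyl member, 2.18 Å, and N6-C4, 2.19 Å, are about the same. The allyl member can serve as the second case: N3-C1 at the transition state of the allyl member, 2.19 Å, and N6-C4, 2.18 Å, are about the same.

Charges are the remaining question, and they have to be compared across members. Start on the alkyne side, at the carbon that meets the substituted nitrogen. The calculation assigns a charge of -0.19 e on C1 at the transition state of the methoxymethyl member, and beside it stands a charge of -0.19 e on C1 at the transition state of the isopropyl member. There remains the atom that bears the varied group. What charge does N3 carry in each member? In rising order of the charge on N3 at the transition state: the methoxymethyl member, -0.23 e; the allyl member, -0.20 e, and the ethyl member, -0.20 e, and the isopropyl member, -0.20 e, about the same.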